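Let us start with what is drawn on the board. The first molecule, `CS[c:3]1[cH:8][cH:2][cH:7]o1`, is a five-membered ring with one oxygen, and C3 next to that oxygen bears a methylthio group. C7 sits on the other side of the oxygen and bears only hydrogen, and C8 and C2 lie between them. The second molecule, `[CH2:5]=[CH:4]C(N)=O`, has a primary amide group on C4, while C5 is a plain methylene end. In the product C3-C4 forms and C7-C5 forms, and the oxygen ends up as a bridge over a new six-membered carbon ring. C3 then has four neighbours other than hydrogen: sulfur, oxygen, C8 and C4.

What would one say about the energies with no computer at hand? The forecaster reasoned that the methylthio group pushes electron density into the ring carbons. It reasoned that the amide pulls density from the alkene only weakly, so that the orbital gap between the partners should close only somewhat. The forecaster expected the barrier of an activated but not strongly polarised addition of this kind. For the reaction energy, the forecaster argued that the ring would give up its cyclic stabilisation on the way to the bridged skeleton. It also thought that the new quaternary carbon at C3 would cost something, so the release of energy should be tempered.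

Now we need a convention: energies are given in electronic energy at ωB97M-V/def2-TZVP//B3LYP-D3(BJ)/def2-SVP in the gas phase, unless something else is named, and a barrier is counted from the separated molecules. The path computed for this step runs through the exo saddle point. For the saddle point we write down a barrier in electronic energy above the separated molecules at ωB97M-V/def2-TZVP//B3LYP-D3(BJ)/def2-SVP in the gas phase that comes to 18.4 kcal/mol. Regarding that height, the blind forecast of 21.5 kcal/mol for the barrier in electronic energy above the separated molecules at ωB97M-V/def2-TZVP//B3LYP-D3(BJ)/def2-SVP in the gas phase lies 3.1 kcal/mol over the calculated value. The blind forecast of -13.5 kcal/mol for the reaction energy in electronic energy between the separate, relaxed molecules of the two sides at ωB97M-V/def2-TZVP//B3LYP-D3(BJ)/def2-SVP in the gas phase lies 3.0 kcal/mol over the calculated value.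

That was one number for one saddle point, and we can walk through the kinds of energy. As a start, going from electronic energy to electronic energy with zero-point energy at B3LYP-D3(BJ)/def2-SVP in the gas phase raises the barrier, counted from the separated molecules, by 1.7 kcal/mol. Next on the board, going from electronic energy to enthalpy at B3LYP-D3(BJ)/def2-SVP in the gas phase moves the barrier, counted from the separated molecules, by 0.8 kcal/mol, which counts as about the same. The free energy is a different matter: going from electronic energy to free energy (harmonic, 1 atm) at B3LYP-D3(BJ)/def2-SVP in the gas phase raises the barrier, counted from the separated molecules, by 15.9 kcal/mol. With the low modes treated after Grimme we get a barrier in free energy (low modes after Grimme, 1 atm) above the separated molecules at ωB97M-V/def2-TZVP//B3LYP-D3(BJ)/def2-SVP in the gas phase that comes to 34.3 kcal/mol. The standard state of a free energy for dissolved species refers every species to unit molar concentration and not to the pressure of an ideal gas. In that state the calculation yields a barrier in free energy (harmonic, 1 M) above the separated molecules at ωB97M-V/def2-TZVP//B3LYP-D3(BJ)/def2-SVP in the gas phase that comes to 32.4 kcal/mol.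

Finally we keep the geometries and change the level: the barrier in electronic energy above the separated molecules in the gas phase, always with the saddle point and the minima on both sides as optimised at B3LYP-D3(BJ)/def2-SVP, comes to 11.8 kcal/mol at B3LYP-D3(BJ)/def2-SVP, 17.7 kcal/mol at M06-2X/def2-TZVP, 12.4 kcal/mol at PBE0-D3(BJ)/def2-TZVP, 15.9 kcal/mol at ωB97X-D/def2-SVP and 18.4 kcal/mol at ωB97M-V/def2-TZVP. Against the geometry's own level, set against B3LYP-D3(BJ)/def2-SVP, M06-2X/def2-TZVP//B3LYP-D3(BJ)/def2-SVP raises the barrier, counted from the separated molecules, by 5.9 kcal/mol, both in electronic energy in the gas phase. In the same comparison, set against B3LYP-D3(BJ)/def2-SVP, PBE0-D3(BJ)/def2-TZVP//B3LYP-D3(BJ)/def2-SVP moves the barrier, counted from the separated molecules, by 0.6 kcal/mol, which counts as about the same, both in electronic energy in the gas phase. And for the remaining one, set against B3LYP-D3(BJ)/def2-SVP, ωB97X-D/def2-SVP//B3LYP-D3(BJ)/def2-SVP raises the barrier, counted from the separated molecules, by 4.0 kcal/mol, both in electronic energy in the gas phase.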